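Which bonds have to be made and which broken in `C=C(Br)/[CH:9]=[CH:1]\[CH:3]=[CH:5]/[CH3:4]>>C=C(Br)[CH2:9]/[CH:1]=[CH:3]\[CH:5]=[CH2:4]`? H4-C9 forms and H4-C4 breaks. H4 starts on the methyl end, C4, and its new partner is C9, the chain carbon joined to the carbon that bears bromine. Counting along the chain, C4, C5, C3, C1 and C9 are five carbons in a row, and H4 moves from one end of that row to the other. Does the rest of the chain stay as it is? The drawing says otherwise: C4-C5 rises to a double bond, C3-C1 rises to a double bond, C5-C3 drops to a single bond and C1-C9 drops to a single bond. As drawn, from left to right, this step is a [1,5]-sigmatropic hydrogen shift.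

What has to be known before any barrier for this step is quoted? The level it belongs to. The saddle point and the minima on both sides were optimised at B3LYP-D3(BJ)/def2-SVP, and each other level is a single point on those structures. Here the level is B3LYP-D3(BJ)/def2-SVP in the gas phase, energies are told in electronic energy and a barrier is measured from the reactant at its lowest located minimum, save where something else is named. How far does the barrier differ at B3LYP-D3(BJ)/6-31G(d)? How far at M06-2X/6-31G(d), and how far at ωB97X-D/def2-SVP?

Begin with the level that differs from the geometry's own in its basis set alone. Set against B3LYP-D3(BJ)/def2-SVP, B3LYP-D3(BJ)/6-31G(d)//B3LYP-D3(BJ)/def2-SVP raises the barrier, counted from the reactant at its lowest located minimum, by 1.6 kcal/mol; both barriers are in electronic energy in the gas phase. Next comes an exchange of functional on that same basis set: set against B3LYP-D3(BJ)/def2-SVP, M06-2X/6-31G(d)//B3LYP-D3(BJ)/def2-SVP raises the barrier, counted from the reactant at its lowest located minimum, by 2.2 kcal/mol; both barriers are in electronic energy in the gas phase. The remaining level returns to the basis set of the optimisation and brings another functional, and here set against B3LYP-D3(BJ)/def2-SVP, ωB97X-D/def2-SVP//B3LYP-D3(BJ)/def2-SVP raises the barrier, counted from the reactant at its lowest located minimum, by 1.2 kcal/mol; both barriers are in electronic energy in the gas phase.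

A shift is still no barrier, and a sceptic asks for the barriers themselves, in the same order. For H4 to pass from C4 to C9, the calculation asks for a 37.4 kcal/mol barrier at B3LYP-D3(BJ)/def2-SVP in the gas phase, in electronic energy, above the reactant at its lowest located minimum. The exchange of basis set leaves the step with a 39.0 kcal/mol barrier at B3LYP-D3(BJ)/6-31G(d)//B3LYP-D3(BJ)/def2-SVP in the gas phase, in electronic energy, above the reactant at its lowest located minimum. The exchange of functional on that basis set brings a 39.6 kcal/mol barrier at M06-2X/6-31G(d)//B3LYP-D3(BJ)/def2-SVP in the gas phase, in electronic energy, above the reactant at its lowest located minimum. The remaining single point gives a 38.6 kcal/mol barrier at ωB97X-D/def2-SVP//B3LYP-D3(BJ)/def2-SVP in the gas phase, in electronic energy, above the reactant at its lowest located minimum.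

What of the two ends of the path, with H4 on C4 in `C=C(Br)/[CH:9]=[CH:1]\[CH:3]=[CH:5]/[CH3:4]` and on C9 in `C=C/C=C\CC(=C)Br`? The calculation assigns the step a reaction energy of 3.8 kcal/mol at B3LYP-D3(BJ)/def2-SVP in the gas phase, in electronic energy, between the reactant and the product, each at its lowest located minimum. The exchange of basis set gives a reaction energy of 4.6 kcal/mol at B3LYP-D3(BJ)/6-31G(d)//B3LYP-D3(BJ)/def2-SVP in the gas phase, in electronic energy, between the reactant and the product, each at its lowest located minimum. The exchange of functional on that basis set brings a reaction energy of 3.4 kcal/mol at M06-2X/6-31G(d)//B3LYP-D3(BJ)/def2-SVP in the gas phase, in electronic energy, between the reactant and the product, each at its lowest located minimum. The remaining single point gives a reaction energy of 3.1 kcal/mol at ωB97X-D/def2-SVP//B3LYP-D3(BJ)/def2-SVP in the gas phase, in electronic energy, between the reactant and the product, each at its lowest located minimum.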